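Drawn here is `CC[n:12]1n[cH:8][c:1](-[c:7]2[c:2]3[cH:9]c[nH]c3nc[cH:11]2)[c:6]1-[c:5]1ccc(NC(=O)Nc2ccccc2)c[cH:10]1`. At one end of the structure stands a phenyl ring on a urea nitrogen. The urea carbonyl leads to a second nitrogen, and that nitrogen sits on a benzene ring at the position para to C5. Through C5 this ring is joined to C6 of a pyrazole ring, whose N12 carries an ethyl group. Within the pyrazole, C1 lies between C6 and C8, and from C1 a single bond runs to C7 of a pyrrolopyridine, a six-membered ring with one nitrogen fused to a five-membered ring whose nitrogen bears hydrogen. C7 sits in the six-membered ring, between C2 and C11. The bond C7-C1 is the axis of the motion, and the pyrazole and the pyrrolopyridine are the parts that turn against each other.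

No bond forms or breaks: this is a biaryl-type turn through the plane. The account below follows one calculated path along this axis. OrbMol v2 (a neural network potential) yielded energies and structures. The atoms flanking the axis come next. Around C7-C1, C6 bears an aryl ring, C8 bears a hydrogen, C2 belongs to a fused ring and C11 bears a hydrogen.

The drawing leaves several matters open. How far from a common plane do the rings stand at the start, and how far at the transition state? Which atoms meet during the passage, and which contact is tightest on each edge? Does the aryl group on C6 stay at rest during the turn? What does the passage cost, and do start and end differ in energy?

The shape at the three points comes first. The angle between the two ring planes goes from about 40° at the start to 2° in the transition structure and to about 40° at the end. The torsion angle C2-C7-C1-C6 measures -178° at the saddle. In the flat form C2 lines up with C8, and C11 with C6. On the edge where C2 faces C8, the closest contact at the saddle point is H9···H8 at 1.95 Å; on the edge where C11 faces C6, the closest contact at the saddle point is H11···C5 at 2.39 Å. The angle C7-C1-C8 stays at 128° throughout. The potential mimics ωB97M-V with def2-TZVPD. The group joined through C6-C5 turns as well. The energies follow. Barriers start from the starting minimum, in gas-phase electronic energy, except where stated. The turn requires a climb of 2.7 kcal/mol in electronic energy to the saddle point, together with 4.0 kcal/mol as the free energy of activation at 298 K (low modes treated after Grimme). The path was traced from one initial conformer. The end minus the start is 0.3 kcal/mol in electronic energy, too little to call one the lower. In free energy at 298 K, end minus start is 0.9 kcal/mol. The passage with C2 facing C6 was not computed.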